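Student: How high is the barrier for closing this carbamic acid to the ring, and how does the number depend on the level at which it is evaluated?

Begin with the bonds. In `O[C:4](NCC[CH3:8])=[O:3]` the terminal methyl carbon C8 carries H8, and the carbonyl carbon C4 is doubly bonded to O3. To reach `O[C:4]1([OH:3])NCC[CH2:8]1`, C4-C8 forms, O3-H8 forms, and C8-H8 breaks. C4-O3 drops to a single bond, as the drawn structures show. C8 is linked to C4 through two methylene groups and the nitrogen, so the new carbon-carbon bond closes a five-membered ring in the product, and C4 ends up with two hydroxyl groups. All of this happens in the same step. At the saddle point the reacting atoms C4, O3, H8 and C8 form a ring of four atoms: the hydrogen passes from carbon to oxygen while the carbon it leaves binds to the carbonyl carbon.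

What does such a passage cost, and where does the product lie relative to the reactant? Before any energy, the convention: the level is B3LYP-D3(BJ)/def2-SVP in the gas phase and the energies are given in electronic energy, unless something else is named; a barrier is counted from the minimum at the reactant end of the path.

For the climb to the saddle point the calculation finds a barrier of 83.6 kcal/mol in electronic energy above the minimum at the reactant end of the path at B3LYP-D3(BJ)/def2-SVP in the gas phase. The ring-closed diol comes with a reaction energy in electronic energy between the minima at the two ends of the path at B3LYP-D3(BJ)/def2-SVP in the gas phase that comes to 27.6 kcal/mol.

Now your second question. The saddle point and the two minima were optimised once, and every other level is a single point on those structures. What do these other levels give for this same step?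

Take the second one in turn. It yields a barrier of 85.5 kcal/mol in electronic energy above the minimum at the reactant end of the path at M06-2X/def2-TZVP//B3LYP-D3(BJ)/def2-SVP in the gas phase. Set against the geometry's own level, in electronic energy in the gas phase, the change from B3LYP-D3(BJ)/def2-SVP to M06-2X/def2-TZVP//B3LYP-D3(BJ)/def2-SVP raises the barrier, counted from the minimum at the reactant end of the path, by 1.9 kcal/mol. For the product side the same single points give a reaction energy in electronic energy between the minima at the two ends of the path at M06-2X/def2-TZVP//B3LYP-D3(BJ)/def2-SVP in the gas phase that comes to 21.8 kcal/mol.

The third level remains. Here the result is a barrier of 84.6 kcal/mol in electronic energy above the minimum at the reactant end of the path at ωB97M-V/def2-TZVP//B3LYP-D3(BJ)/def2-SVP in the gas phase. With it comes a reaction energy in electronic energy between the minima at the two ends of the path at ωB97M-V/def2-TZVP//B3LYP-D3(BJ)/def2-SVP in the gas phase that comes to 21.2 kcal/mol. As for the shift, in electronic energy in the gas phase, the change from B3LYP-D3(BJ)/def2-SVP to ωB97M-V/def2-TZVP//B3LYP-D3(BJ)/def2-SVP moves the barrier, counted from the minimum at the reactant end of the path, by 1.0 kcal/mol, which counts as about the same.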